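`CCOC(=O)/[C:4]([CH:3]=[CH2:6])=[CH:5]/[CH:8]=[CH:1]\[CH3:9]>>CCOC(=O)[C:4](=[CH:3]/[CH3:6])/[CH:5]=[CH:8]\[CH:1]=[CH2:9]`

`Oc1ccc(/[C:4]([CH:3]=[CH2:6])=[CH:5]/[CH:8]=[CH:1]\[CH3:9])cc1>>Oc1ccc([C:4](=[CH:3]/[CH3:6])/[CH:5]=[CH:8]\[CH:1]=[CH2:9])cc1`

The two reactions drawn here belong to one class: read from left to right, each is a [1,7]-sigmatropic hydrogen shift.

One change separates the two structures: the group on C4, an ethyl ester attached through its carbonyl carbon in the ethoxycarbonyl member, a phenol ring attached para to its hydroxyl in the 4-hydroxyphenyl member. Everything else in the drawing is shared. Each reactant is an open-chain triene, seven carbons long, read along C6, C3, C4, C5, C8, C1, C9. Its double bonds sit at C3-C6, C5-C4 and C1-C8; C6 is a methylene end and C9 a methyl end carrying H9. In both members H9-C9 breaks and H9-C6 forms. Along the chain, C9-C1, C8-C5 and C4-C3 rise to double bonds, while C1-C8, C5-C4 and C3-C6 drop to single bonds. Note for later: C4 is neither end of the chain and is next to neither end. C3 stands between C4 and C6, and C5, C8 and C1 stand between C4 and C9, so the group sits further off from both bonds to H9. Each product is again an open-chain triene, with C9 now a methylene end, C6 a methyl end carrying H9, and the group still on C4.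

All barriers here come from one level, B3LYP-D3(BJ)/def2-SVP, in the gas phase; the zero of both barriers is the reactant at its lowest located minimum; at 1.0 kcal/mol or less a gap counts as too close to call; one set of geometries, from B3LYP-D3(BJ)/def2-SVP, serves both kinds of energy, and the harmonic frequencies come from there too; for the free energies every molecule counts as an ideal gas at 1 atm and 298.15 K.

The ethoxycarbonyl member's barrier stands at 20.7 kcal/mol and the 4-hydroxyphenyl member's at 21.8 kcal/mol in electronic energy: the ethoxycarbonyl member has the lower barrier, by 1.1 kcal/mol.

The barriers in free energy are 20.2 kcal/mol for the ethoxycarbonyl member and 21.4 kcal/mol for the 4-hydroxyphenyl member, a gap of 1.2 kcal/mol with the ethoxycarbonyl member as the lower.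

With the change of the kind of energy the ethoxycarbonyl member's barrier moves by -0.5 kcal/mol and the 4-hydroxyphenyl member's by -0.4 kcal/mol; the gap between the two, counted as the 4-hydroxyphenyl member's barrier less the ethoxycarbonyl member's, changes from +1.1 kcal/mol to +1.2 kcal/mol, by 0.1 kcal/mol.

With 164 pairs of 66 reactions of this class counted, a barrier's move has a median size of 0.7 kcal/mol, a gap's move one of 0.3 kcal/mol, and eight of ten gaps move by no more than 0.7 kcal/mol; of the 102 pairs whose gap is called in electronic energy, the order in free energy is the same in 79, the reverse in none and too close to call in 23; this pair is among those counted.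

When a further pair of the class is taken up, the gap in electronic energy carries over to free energy as it is, within 0.7 kcal/mol in eight cases of ten; the barriers themselves move at least twice as far: 0.7 kcal/mol in the median against 0.3 kcal/mol; these numbers leave aside how near the harmonic treatment comes to the truth.

With 0.1 kcal/mol, the move of this pair's gap lies within the allowance of 0.7 kcal/mol; the order of the two holds, with the ethoxycarbonyl member the lower in electronic energy as in free energy.

How often such an estimate holds was counted on some computed cases of the class; for further cases it may hold less often.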